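The ring in which the bonds change is the first thing I look for in `O[C:9](O)=[O:5].C=[CH:8][O:4]N>>C=[CH:8][O:5][C:9](O)(O)[O:4]N`: at the saddle point it holds four atoms, C9, O5, C8 and O4. On the left, C9 carries two hydroxyl groups and a double bond to O5. In the partner, C8 is an alkene carbon, joined to O4, and O4 carries the nitrogen. Two bonds form: C9-O4 and O5-C8. In the same step, C8-O4 breaks and C9-O5 drops to a single bond. The product has O5 on C8 and O4 on C9, the nitrogen still sits on O4, and C9 ends up with four oxygens around it. The alkene stays in place, now with a different oxygen on it.

The saddle point and the minima on both sides were optimised at B3LYP-D3(BJ)/def2-SVP, and every other level here is a single point on those geometries. What does it cost to bring these four atoms into that ring? How far does the figure differ from level to level? What follows is electronic energy at B3LYP-D3(BJ)/def2-SVP in the gas phase wherever nothing else is named, with each barrier counted from the separated molecules. For this exchange of oxygens, the calculation finds a barrier in electronic energy above the separated molecules at B3LYP-D3(BJ)/def2-SVP in the gas phase that comes to 65.0 kcal/mol.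

Take B3LYP/def2-SVP next, with its single point on the same geometries. Here the barrier is a barrier in electronic energy above the separated molecules at B3LYP/def2-SVP//B3LYP-D3(BJ)/def2-SVP in the gas phase that comes to 69.1 kcal/mol. In electronic energy in the gas phase, the change from B3LYP-D3(BJ)/def2-SVP to B3LYP/def2-SVP//B3LYP-D3(BJ)/def2-SVP raises the barrier, counted from the separated molecules, by 4.1 kcal/mol.

One more level remains, again as a single point on the same geometries. The step then comes out with a barrier in electronic energy above the separated molecules at ωB97M-V/def2-TZVP//B3LYP-D3(BJ)/def2-SVP in the gas phase that comes to 66.8 kcal/mol. In electronic energy in the gas phase, the change from B3LYP-D3(BJ)/def2-SVP to ωB97M-V/def2-TZVP//B3LYP-D3(BJ)/def2-SVP raises the barrier, counted from the separated molecules, by 1.9 kcal/mol.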